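The forecaster could not see a single computed number. What it could see was the drawing and the bonds that change in it. The step as drawn is `N#Cc1cccc([CH2:5][OH:8])c1.C1CC1[CH:3]=[O:1]>>N#Cc1cccc([CH:5]=[O:8])c1.C1CC1[CH2:3][OH:1]`. The step drawn here, read from left to right, is an uncatalysed transfer of two hydrogens from an alcohol to a carbonyl group. Partner A is `N#Cc1cccc([CH2:5][OH:8])c1`, which bears H5, H8, C5 and O8, and partner B is `[O:1]=[CH:3]C1CC1`, which bears O1 and C3. Partner A carries a cyano group on its benzene ring, and partner B carries a three-membered carbon ring. H5 has to move from C5 to C3, and H8 has to move from O8 to O1. So H5-C5 and O8-H8 break, and H5-C3 and H8-O1 form. C5-O8 rises to a double bond, and C3-O1 drops to a single bond.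

What must be known first is the height of the barrier. The forecaster reasoned that a direct transfer with no metal or acid present should be costly. It expected the cyano group to make C5 a slightly poorer hydride source, and it expected the three-membered ring to make C3 a slightly less eager hydride acceptor. The forecaster concluded that both effects should push the barrier upward. Next comes the look of the transition state. The forecaster reasoned that the step should be close to neutral, with conjugation gained by the new aldehyde and conjugation lost by the old one. It concluded that the transition state should be central. Then there are the two breaking bonds. The forecaster thought the proton between the two oxygens should move readily and that O8-H8 would stretch only moderately. It thought the hydride transfer should be the harder part and that H5-C5 would stretch more.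

Now the calculation, and a convention comes first: unless something else is named, barriers are counted from the separated molecules and given in enthalpy, in the gas phase, at ωB97M-V/def2-TZVP//B3LYP-D3(BJ)/def2-SVP. How high is the barrier? The calculation arrives at a barrier of 24.4 kcal/mol in enthalpy above the separated molecules at ωB97M-V/def2-TZVP//B3LYP-D3(BJ)/def2-SVP in the gas phase. The blind forecast of 38.0 kcal/mol for the barrier in enthalpy above the separated molecules at ωB97M-V/def2-TZVP//B3LYP-D3(BJ)/def2-SVP in the gas phase proved 13.6 kcal/mol too high. How do the two sides compare? Between them stands a reaction energy that comes to 0.9 kcal/mol in enthalpy between the separate, relaxed molecules of the two sides at ωB97M-V/def2-TZVP//B3LYP-D3(BJ)/def2-SVP in the gas phase. And the frontier orbitals of the two partners? The gap from the HOMO of partner A to the LUMO of partner B at B3LYP-D3(BJ)/def2-SVP, 6.7 eV, is larger than the gap from the HOMO of partner B to the LUMO of partner A at B3LYP-D3(BJ)/def2-SVP, 5.3 eV.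

How many stages does the path have, and what marks its saddle point? The path has a single stage, and the transition state has a single imaginary frequency of 1504i cm-1. Which motions make up that mode? O8-H8 makes up 30% of the stretching of the four forming and breaking bonds in the imaginary mode, and H8-O1 makes up 28% of the stretching of the four forming and breaking bonds in the imaginary mode.

What happens to H5-C5, the bond that must break at carbon? The optimised structures have H5-C5 measuring 1.11 Å at the reactant end of the path and H5-C5 measuring 1.35 Å at the transition state. The forecast of 1.36 Å for H5-C5 proved 0.01 Å too long, which counts as a hit. And the bond from O8 to H8? Here the structures have O8-H8 measuring 0.97 Å at the reactant end of the path and O8-H8 measuring 1.21 Å at the transition state. The forecast of 1.15 Å for O8-H8 proved 0.06 Å too short, which counts as a hit. The receiving atoms come with H5-C3 measuring 1.35 Å and H8-O1 measuring 1.17 Å. Their counterparts are H5-C3 measuring 1.11 Å at the product end of the path and H8-O1 measuring 0.97 Å.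

For what comes next, bond orders are Wiberg bond orders in the IAO basis and charges are IAO charges, at B3LYP-D3(BJ)/def2-SVP. Where does charge go on the two carbons? C5 has a charge of -0.03 e on C5 at the reactant end of the path and a charge of 0.13 e on C5 at the transition state. C3 has a charge of 0.28 e on C3 at the reactant end of the path and a charge of 0.14 e on C3 at the transition state. And on the two oxygens? O8 has a charge of -0.55 e on O8 at the reactant end of the path and a charge of -0.48 e on O8 at the transition state. O1 has a charge of -0.40 e on O1 at the reactant end of the path and a charge of -0.47 e on O1 at the transition state.

What remains to be known is how far each bond has come. The two carbon-oxygen bonds stand with a C5-O8 bond order of 1.31 and a C3-O1 bond order of 1.29. H5-C5 stands at 50% of its change in bond order, and O8-H8 stands at 53% of its change in bond order. H5-C3 stands at 48% of its change in bond order, and H8-O1 stands at 53% of its change in bond order. On average the four forming and breaking bonds stand at 51% of their change in bond order. The step has a synchronicity of 0.98 at the transition state. The blind forecast that the transition state would be central holds: this is a central transition state.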